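The bonds to be made and broken are read from the reaction as drawn: `O=c1o[cH:4][c:1](C(F)(F)F)[cH:3][cH:6]1.CO[C:8]#[CH:7]>>CO[C:8]1=[CH:7][C@@H:4]2OC(=O)[C@H:6]1[CH:3]=[C:1]2C(F)(F)F`. As drawn, from left to right, this step is a Diels-Alder reaction of a 2-pyrone with an alkyne.

C6-C8 and C4-C7 are the two new bonds, and no bond breaks outright. The left-hand side holds two molecules. One is the pyrone, a six-membered ring of five carbons and one oxygen, with a carbonyl group at the carbon next to that oxygen. Its diene runs over C4, C1, C3 and C6, drawn with double bonds at C1-C4 and C6-C3, and C4 and C6 are its ends. C4 bears a hydrogen and the ring oxygen; C6 bears a hydrogen and the carbonyl carbon. The trifluoromethyl group stands on C1, an inner carbon of the diene. The other molecule is methoxyacetylene, with a triple bond at C8-C7, the methoxy group on C8 and a hydrogen on C7. The methoxy-bearing C8 bonds to C6 on the carbonyl side, and the hydrogen-bearing C7 bonds to C4 on the oxygen side. C1-C4 drops to a single bond, C6-C3 drops to a single bond, and C3-C1 rises to a double bond. C8-C7 is a double bond on the product side. That side is one molecule, a bicycle with C4 and C6 as its bridgeheads, joined by three bridges of two atoms each: C7 and C8, C1 and C3, and the ring oxygen and the carbonyl carbon.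

The two reaction energies told here are taken between the separate, relaxed molecules of the two sides, as the product side's energy less the reactant side's; throughout this class two molecules become one; the geometries, the harmonic frequencies and the energies all come from one level, B3LYP-D3(BJ)/def2-SVP in the gas phase; each species counts as an ideal gas at 1 atm, 298.15 K. This step's reaction energy is -49.4 kcal/mol in electronic energy and -30.7 kcal/mol in free energy: a correction of +18.7 kcal/mol. +15.4 kcal/mol is the entropy term by itself: two freely moving molecules have become one, which trades translation and rotation for vibration; zero-point energy and thermal enthalpy make up the other +3.3 kcal/mol of the correction. Across all classes, over 22,021 computed steps in which two molecules become one (none larger than 28 non-hydrogen atoms), the corrections have their median at +18.1 kcal/mol; +16.1 kcal/mol to +19.7 kcal/mol holds four in five; for a similar step of a class not counted here: add 18.1 kcal/mol to its electronic reaction energy; margin 2.0 kcal/mol. That margin comes from the classes counted, most of them cycloadditions, and does not hold for every class: many steps that join two molecules add only about 15 kcal/mol. +18.1 kcal/mol is the median correction of 389 counted steps of this one class; four in five of them lie from +16.6 kcal/mol to +18.9 kcal/mol; this step's own correction lies inside that range. The reaction energy in free energy of a further step of this class is estimated by its electronic reaction energy plus 18.1 kcal/mol, the margin being 1.5 kcal/mol, that range's farthest reach from its median; the margins told here describe the correction's spread, not the reaction energy's accuracy. Here the rule by the count of molecules yields -31.3 kcal/mol and the calculation -30.7 kcal/mol: a gap of 0.6 kcal/mol, inside that rule's margin of 2.0 kcal/mol. Worked with the class's median, -49.4 kcal/mol plus 18.1 kcal/mol comes to -31.3 kcal/mol, 0.6 kcal/mol from the computed -30.7 kcal/mol, inside the class's margin of 1.5 kcal/mol; the two estimates are equally close.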